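What happens at the reacting atoms of this step, and how high is its barrier? Start with the groups on those atoms, as they stand in `CC(=O)/[CH:8]=[N+:1](\C)[CH2-:7].C[CH:2]=[CH2:9]>>CC(=O)[C@@H:8]1[N:1](C)[CH2:7][C@H:2](C)[CH2:9]1`. The step drawn here, read from left to right, is a 1,3-dipolar cycloaddition of an azomethine ylide to an alkene. The ylide carries an acetyl group on C8 and a methyl group on N1, the atom with the formal positive charge. C7, the atom with the formal negative charge, is a methylene end bonded to N1. The alkene, propene, has a methyl group on C2 and a methylene end at C9. Two new bonds form: C8-C9 joins the acetyl-bearing carbon of the ylide to the methylene end of the alkene, and C7-C2 joins the methylene end of the ylide to the methyl-bearing carbon of the alkene. C9-C2 drops to a single bond. The product, `CC(=O)[C@H:8]1[CH2:9][C@@H:2](C)[CH2:7][N:1]1C`, has a five-membered ring made up of N1, C7, C2, C9 and C8. In it N1 is neutral, with single bonds to C8, C7 and its methyl group. C8 and C2 each carry one hydrogen and are the two stereocentres of the product as drawn. All barriers rest on electronic energies from B3LYP-D3(BJ)/def2-SVP; a barrier is counted from the separated molecules; nothing was optimised in a solvent model: the gas-phase geometries are kept, and the energy in such a model is computed on them as they are. From the gas phase to a conductor-like polarizable continuum model of toluene this step's barrier goes from 2.3 kcal/mol to 3.5 kcal/mol, and the shift is +1.2 kcal/mol. Across the 112 steps counted in this class, the shift of the barrier has +1.3 kcal/mol as its median and +1.0 kcal/mol to +1.9 kcal/mol as the span of eight in ten; this step, itself counted, lies within that span. With a further step of the class in view, the barrier in the conductor-like model of toluene is estimated as the one in the gas phase plus 1.3 kcal/mol; the margin on that is 0.6 kcal/mol, the span's greatest distance from the median; what the margin covers is the shift's spread among the counted steps, not a model's error. Carried out on this step, the rule gives 2.3 kcal/mol plus 1.3 kcal/mol, that is 3.6 kcal/mol, while the conductor-like model of toluene gives 3.5 kcal/mol; the gap, 0.1 kcal/mol, lies inside the margin; with nothing added the gap would be 1.2 kcal/mol.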